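`O=[N+]([O-])/[CH:2]=[CH:8]/[CH:3]=[CH2:4].CC[C:5](C=O)=[CH2:7]`

Start with the drawing. C2 carries the nitro group and opens a chain of four carbons: C2, C8, C3, C4. C4 is a methylene end. C5 carries an ethyl group and a formyl group, and C7 is its methylene end. The step as drawn is `O=[N+]([O-])/[CH:2]=[CH:8]/[CH:3]=[CH2:4].CC[C:5](C=O)=[CH2:7]>>CC[C@:5]1(C=O)[C@@H:2]([N+](=O)[O-])[CH:8]=[CH:3][CH2:4][CH2:7]1`. The step drawn here, read from left to right, is a Diels-Alder reaction.

Now the bonds. C4-C7 forms. C2-C5 forms. C3-C8 rises to a double bond. C4-C3, C8-C2 and C7-C5 each drop to a single bond. The product holds a six-membered ring.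

At the saddle point the reacting atoms form a ring of six atoms, and the shape is endo, with formyl as the reference group. That saddle point and the minima on both sides were optimised at B3LYP-D3(BJ)/def2-SVP. Every other level is a single point on those geometries.

So two questions stay open. How high is the barrier at each level? How far does each number stand from the one at the geometry's own level?

I need an energy convention now. Unless the sentence names something else, read every energy as electronic energy at B3LYP-D3(BJ)/def2-SVP in the gas phase and every barrier as measured from the separated molecules.

I begin with the geometry's own level, which gives an 8.8 kcal/mol barrier in electronic energy above the separated molecules at B3LYP-D3(BJ)/def2-SVP in the gas phase. Another basis set brings an 8.4 kcal/mol barrier in electronic energy above the separated molecules at B3LYP-D3(BJ)/6-31G(d)//B3LYP-D3(BJ)/def2-SVP in the gas phase. The next level in line brings an 11.3 kcal/mol barrier in electronic energy above the separated molecules at PBE0-D3(BJ)/def2-TZVP//B3LYP-D3(BJ)/def2-SVP in the gas phase. The one after it brings a 17.2 kcal/mol barrier in electronic energy above the separated molecules at ωB97M-V/def2-TZVP//B3LYP-D3(BJ)/def2-SVP in the gas phase. The final single point brings a 13.0 kcal/mol barrier in electronic energy above the separated molecules at ωB97X-D/def2-SVP//B3LYP-D3(BJ)/def2-SVP in the gas phase.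

Now the two ends of the step, in the same order. I begin with a reaction energy of -39.7 kcal/mol in electronic energy between the separate, relaxed molecules of the two sides at B3LYP-D3(BJ)/def2-SVP in the gas phase. Next stands a reaction energy of -38.8 kcal/mol in electronic energy between the separate, relaxed molecules of the two sides at B3LYP-D3(BJ)/6-31G(d)//B3LYP-D3(BJ)/def2-SVP in the gas phase. Then comes a reaction energy of -42.0 kcal/mol in electronic energy between the separate, relaxed molecules of the two sides at PBE0-D3(BJ)/def2-TZVP//B3LYP-D3(BJ)/def2-SVP in the gas phase. After it I have a reaction energy of -42.4 kcal/mol in electronic energy between the separate, relaxed molecules of the two sides at ωB97M-V/def2-TZVP//B3LYP-D3(BJ)/def2-SVP in the gas phase. The final entry is a reaction energy of -48.4 kcal/mol in electronic energy between the separate, relaxed molecules of the two sides at ωB97X-D/def2-SVP//B3LYP-D3(BJ)/def2-SVP in the gas phase.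

Back to the barrier, and to the second question. For the second basis set, set against B3LYP-D3(BJ)/def2-SVP, B3LYP-D3(BJ)/6-31G(d)//B3LYP-D3(BJ)/def2-SVP moves the barrier, counted from the separated molecules, by 0.4 kcal/mol: the two values count as about the same; both barriers are in electronic energy in the gas phase. For the next level, set against B3LYP-D3(BJ)/def2-SVP, PBE0-D3(BJ)/def2-TZVP//B3LYP-D3(BJ)/def2-SVP raises the barrier, counted from the separated molecules, by 2.5 kcal/mol; both barriers are in electronic energy in the gas phase. For the one after it, set against B3LYP-D3(BJ)/def2-SVP, ωB97M-V/def2-TZVP//B3LYP-D3(BJ)/def2-SVP raises the barrier, counted from the separated molecules, by 8.4 kcal/mol; both barriers are in electronic energy in the gas phase. And for the final single point, set against B3LYP-D3(BJ)/def2-SVP, ωB97X-D/def2-SVP//B3LYP-D3(BJ)/def2-SVP raises the barrier, counted from the separated molecules, by 4.2 kcal/mol; both barriers are in electronic energy in the gas phase.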